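`C[Si](C)(C)O/[CH:3]=[CH:4]/[CH:7]=[CH2:1].N#C[C:8]#[C:6]C#N`

The question is how high the barrier of this step is and what that number depends on. C3 carries a trimethylsilyloxy group through oxygen, and C1 at the other end of the four-carbon chain is a bare methylene end. Each of the alkyne carbons C8 and C6 carries a cyano group. The reaction as drawn is `C[Si](C)(C)O/[CH:3]=[CH:4]/[CH:7]=[CH2:1].N#C[C:8]#[C:6]C#N>>C[Si](C)(C)O[C@@H:3]1[CH:4]=[CH:7][CH2:1][C:8](C#N)=[C:6]1C#N`. C1-C8 and C3-C6 form, so two new bonds close a ring of six atoms. C1-C7 drops to a single bond, C4-C3 drops to a single bond, and C7-C4 rises to a double bond. C8-C6 goes from triple to double in the drawing. The step drawn here, read from left to right, is a Diels-Alder reaction with an alkyne as the dienophile.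

The forecaster reasoned that the silyloxy group on C3 would act as a powerful donor and raise the diene's highest occupied orbital. It reasoned that the two cyano groups would leave the alkyne with a very low unoccupied orbital. The forecaster expected this match to put the barrier well below that of an unsubstituted butadiene with an unactivated alkyne. It argued that the remaining cost would lie in distorting the diene and bending the linear alkyne. The forecaster thought that this bending should set a limit to how low the barrier could go. The forecaster expected a strongly exothermic step, since two pi bonds would be traded for two new sigma bonds and the new alkene would conjugate both cyano groups.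

For the energies, what follows is electronic energy at ωB97M-V/def2-TZVP on geometries from B3LYP-D3(BJ)/def2-SVP in the gas phase, with each barrier counted from the separated molecules, wherever nothing else is named. The calculation finds a barrier that comes to 10.8 kcal/mol above the separated molecules, in electronic energy at ωB97M-V/def2-TZVP//B3LYP-D3(BJ)/def2-SVP in the gas phase. The blind forecast of 13.0 kcal/mol for the barrier in electronic energy above the separated molecules at ωB97M-V/def2-TZVP//B3LYP-D3(BJ)/def2-SVP in the gas phase turned out 2.2 kcal/mol too high.

The same saddle point can be quoted at other levels. Level after level on the same structures (the saddle point and the minima on both sides, from B3LYP-D3(BJ)/def2-SVP), the barrier in electronic energy above the separated molecules in the gas phase reads 3.3 kcal/mol at B3LYP-D3(BJ)/def2-SVP, 2.5 kcal/mol at B3LYP-D3(BJ)/6-31G(d), 4.7 kcal/mol at PBE0-D3(BJ)/def2-TZVP, 9.8 kcal/mol at ωB97X-D/6-311+G(d,p) and 10.8 kcal/mol at ωB97M-V/def2-TZVP. First, with the functional kept, set against B3LYP-D3(BJ)/def2-SVP, B3LYP-D3(BJ)/6-31G(d)//B3LYP-D3(BJ)/def2-SVP moves the barrier, counted from the separated molecules, by 0.8 kcal/mol: the two values count as about the same; both barriers are in electronic energy in the gas phase. Second, with another functional and another basis set, set against B3LYP-D3(BJ)/def2-SVP, PBE0-D3(BJ)/def2-TZVP//B3LYP-D3(BJ)/def2-SVP raises the barrier, counted from the separated molecules, by 1.4 kcal/mol; both barriers are in electronic energy in the gas phase. Third, with one more functional and basis set, set against B3LYP-D3(BJ)/def2-SVP, ωB97X-D/6-311+G(d,p)//B3LYP-D3(BJ)/def2-SVP raises the barrier, counted from the separated molecules, by 6.5 kcal/mol; both barriers are in electronic energy in the gas phase.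

The medium comes last, with two solvents and two continuum models for each. With the first solvent, at B3LYP-D3(BJ)/def2-SVP, in electronic energy, a conductor-like polarizable continuum model of acetonitrile in place of the gas phase lowers the barrier, counted from the separated molecules, by 1.6 kcal/mol. With its second model, at B3LYP-D3(BJ)/def2-SVP, in electronic energy, the SMD (solvation model based on density) continuum model of acetonitrile in place of the gas phase lowers the barrier, counted from the separated molecules, by 2.0 kcal/mol. With the other solvent, at B3LYP-D3(BJ)/def2-SVP, in electronic energy, a conductor-like polarizable continuum model of toluene in place of the gas phase moves the barrier, counted from the separated molecules, by 0.8 kcal/mol: the two values count as about the same. With the second model for that solvent, at B3LYP-D3(BJ)/def2-SVP, in electronic energy, the SMD (solvation model based on density) continuum model of toluene in place of the gas phase moves the barrier, counted from the separated molecules, by 0.5 kcal/mol: the two values count as about the same.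

The step leads on to the product. The path has a -65.8 kcal/mol reaction energy between the minima at the two ends of the path, in electronic energy at ωB97M-V/def2-TZVP//B3LYP-D3(BJ)/def2-SVP in the gas phase. It also shows a -57.3 kcal/mol reaction energy between the minima at the two ends of the path, in electronic energy at B3LYP-D3(BJ)/def2-SVP in the gas phase. The separated molecules give a -67.5 kcal/mol reaction energy between the separate, relaxed molecules of the two sides, in electronic energy at ωB97M-V/def2-TZVP//B3LYP-D3(BJ)/def2-SVP in the gas phase. The blind forecast of -52.0 kcal/mol for the reaction energy in electronic energy between the separate, relaxed molecules of the two sides at ωB97M-V/def2-TZVP//B3LYP-D3(BJ)/def2-SVP in the gas phase turned out 15.5 kcal/mol too high.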